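In `C[C:6]#[N:8]` the carbon C6 carries a methyl group and is triply bonded to the nitrogen N8. In `O=[C:9]=[CH:4][CH3:2]` the carbon C9 holds the oxygen and is doubly bonded to C4, and C4 is joined to C2, a methyl carbon that bears H2.

What has to happen to reach `C/[C:6](=[N:8]/[H])[CH:4]1[C:9](=O)[CH2:2]1`? C6-C4 forms and links the two molecules. C9-C2 forms, so a ring of three carbons closes in the product, with the oxygen still on C9. C2-H2 breaks and N8-H2 forms, which moves the hydrogen from carbon to nitrogen. C6-N8 drops to a double bond and C9-C4 drops to a single bond.

How are the reacting atoms arranged at the saddle point? They form a ring of six atoms: C6, N8, H2, C2, C9 and C4.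

How high is the barrier for a step that changes all these bonds? One convention comes before any value: unless something else is named, an energy here is an electronic energy at B3LYP-D3(BJ)/def2-SVP in the gas phase, and a barrier is counted from the separated molecules. The optimised structures yield a 54.5 kcal/mol barrier in electronic energy above the separated molecules at B3LYP-D3(BJ)/def2-SVP in the gas phase.

What does the dispersion term contribute to that value? Single points on the same structures come to a 59.5 kcal/mol barrier in electronic energy above the separated molecules at B3LYP/def2-SVP//B3LYP-D3(BJ)/def2-SVP in the gas phase. Set against the geometry's own level, at B3LYP-D3(BJ)/def2-SVP, in electronic energy, the D3(BJ) dispersion term lowers the barrier, counted from the separated molecules, by 5.0 kcal/mol.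

What does the remaining level, with another basis set, give on the same structures? The single points there yield a 63.1 kcal/mol barrier in electronic energy above the separated molecules at ωB97M-V/def2-TZVP//B3LYP-D3(BJ)/def2-SVP in the gas phase. As for the shift, going from B3LYP-D3(BJ)/def2-SVP to ωB97M-V/def2-TZVP//B3LYP-D3(BJ)/def2-SVP, in electronic energy in the gas phase, raises the barrier, counted from the separated molecules, by 8.6 kcal/mol.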